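Here is the step for today, a ruthenium hydride meeting a ring ketone: `CCCCNc1ncc2c(n1)C[C@H](c1ccccc1)C[C:3]2=[O:4].[RuH2:1]<-1<-2(<-[NH:5](CC[P]2(C)C)CC[P]1(C)C)<-[C-]#[O+]>>CCCCNc1ncc2c(n1)C[C@H](c1ccccc1)C[C@H:3]2[O-:4].[RuH+:1]<-1<-2(<-[P](C)(CC[NH:5]2CC[P]1(C)C)C)<-[C-]#[O+]`. As drawn, C3-H1 forms while Ru1-H1 breaks. As drawn, the step is a hydride transfer from ruthenium to a carbonyl carbon, which gives an ion pair. An arrow in the drawing is a bond whose two electrons come from the ligand. On the ketone side, C3 carries O4 in a ring fused to a diazine ring with a butylamino group, and a phenyl group sits elsewhere on the ketone ring. The origin of coordinates and energies is a neural network potential, OrbMol v2. At the start the two drawn molecules make up one complex. The ligands on Ru1 at the start include carbon monoxide and an amine pincer with two dimethylphosphino arms, and Ru1 also holds another hydride beside H1, while N5 bears H5. In the end drawing, C3 carries the former H1 and O4 carries a negative charge, and Ru1 keeps its other hydride and carries a positive charge.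

The forecaster saw the structures, the type of step, the method and a remark on the start, and no number. The forecaster took H1 to sit opposite the other hydride on Ru1 and judged it weakly held and strongly hydridic. It reasoned that the carbon monoxide drew some electron density from the metal, while the phosphine arms and the amine kept it electron-rich. It judged C3 a good acceptor, with its carbonyl joined to an electron-poor diazine ring, though the amino group on that ring softened the effect, and it placed the phenyl group too remote to interfere. It called H5 the decisive feature, reasoning that a hydrogen bond to O4 as charge built there brought the saddle point down, along a concerted but asynchronous outer-sphere path with little reorganisation. It weighed the cost of separating charge in the gas phase and of the open site on the cation against the hold of H5 and electrostatic attraction on the alkoxide and the support of the remaining hydride, and it judged the step mildly uphill. From that uphill course it expected a somewhat late saddle point, with H1 well advanced towards C3 and Ru1-H1 clearly stretched.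

OrbMol v2 approximates ωB97M-V/def2-TZVPD; a small network taught at that level on similar steps corrected the electronic energies. Electronic energies hold no zero-point energy, while a hydrogen moves in this step. The measure is gas-phase electronic energy, from the starting minimum. The path passes through a saddle point 11.4 kcal/mol above the start. The start is one located arrangement of the partners, in one conformer, which need not be the lowest. The guess of 10.0 kcal/mol for the barrier came out 1.4 kcal/mol too low. The second minimum sits 9.1 kcal/mol above the first, and that leaves a return barrier of 2.3 kcal/mol. For the end minus the start the guess stood at 5.0 kcal/mol, 4.1 kcal/mol too low. One barrier of the step, forward or back, is near the error of the method.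

How far has H1 travelled at the top of the climb? C3-H1 is 1.55 Å at the saddle point, and Ru1-H1 is 1.77 Å in the transition structure. On C3-H1 in the transition structure the forecaster said 1.52 Å, which is 0.03 Å too short. The guess of 1.87 Å for Ru1-H1 at the transition state came out 0.10 Å too long. The angle Ru1-H1-C3 is 146° at the saddle. What of the carbonyl and the metal's hold on the amine? O4-C3 stands at 1.26 Å in the transition state, and Ru1-N5 stands at 2.19 Å in the transition structure. And what is H5 doing for O4? At the transition state O4···H5 reads 1.74 Å, and N5-H5 measures 1.04 Å at the saddle. The angle N5-H5-O4 measures 149° at the transition state.

Now the far end of the step. The step ends at an ion pair, in which O4 is held by H5 on N5. At the end H1 still bridges to Ru1, although the drawing gives no bond. No bond lengths are given for the start and the end, as too few were checked.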